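Two bonds have to be made in `O=[N+]([O-])c1ccc([N:8]=[N+:9]=[N-:6])cc1.CN(C)[CH:7]=[CH2:5]>>CN(C)[C@H:7]1[N:8](c2ccc([N+](=O)[O-])cc2)[N:9]=[N:6][CH2:5]1`: N8-C7 and N6-C5 form, and neither reactant loses an atom. N8 is the azide nitrogen that carries the para-nitrophenyl ring; it closes onto C7, the alkene carbon that bears the dimethylamino group. N6, the terminal azide nitrogen, closes onto C5, the methylene end of the alkene. No atom pair comes apart in the drawing: C7-C5 drops to a single bond, and N8-N9 drops to a single bond. The drawn product holds a five-membered ring of C7, N8, N9, N6 and C5, with N9 and N6 joined by a double bond. The step drawn here, read from left to right, is a 1,3-dipolar cycloaddition of an azide to an alkene. The saddle point, where the reacting atoms form a ring of five atoms, and the minima on both sides were optimised at B3LYP-D3(BJ)/def2-SVP; every other level named below is a single point on those structures. Two questions stand open. How high does the saddle point lie above the separated molecules at each level, and what reaction energy goes with it? How far apart do the levels place the barrier? Energies are given in electronic energy at B3LYP-D3(BJ)/def2-SVP in the gas phase and a barrier is counted from the separated molecules, unless something else is named. For the optimised structures, the calculation finds a barrier that comes to 3.7 kcal/mol above the separated molecules, in electronic energy at B3LYP-D3(BJ)/def2-SVP in the gas phase. Between the two sides of the step stands a -26.7 kcal/mol reaction energy between the separate, relaxed molecules of the two sides, in electronic energy at B3LYP-D3(BJ)/def2-SVP in the gas phase. The next single point is B3LYP/6-31G(d). What barrier does it assign to the same saddle point? The answer is a barrier that comes to 7.7 kcal/mol above the separated molecules, in electronic energy at B3LYP/6-31G(d)//B3LYP-D3(BJ)/def2-SVP in the gas phase. With B3LYP-D3(BJ)/def2-SVP as the reference, B3LYP/6-31G(d)//B3LYP-D3(BJ)/def2-SVP gives a barrier, counted from the separated molecules, that is 4.0 kcal/mol higher, in electronic energy in the gas phase. Across the step, this single point yields a -21.4 kcal/mol reaction energy between the separate, relaxed molecules of the two sides, in electronic energy at B3LYP/6-31G(d)//B3LYP-D3(BJ)/def2-SVP in the gas phase. The remaining single point is M06-2X/def2-TZVP. For the saddle point, the computed result is a barrier that comes to 12.9 kcal/mol above the separated molecules, in electronic energy at M06-2X/def2-TZVP//B3LYP-D3(BJ)/def2-SVP in the gas phase. Across the step stands a -26.7 kcal/mol reaction energy between the separate, relaxed molecules of the two sides, in electronic energy at M06-2X/def2-TZVP//B3LYP-D3(BJ)/def2-SVP in the gas phase. With B3LYP-D3(BJ)/def2-SVP as the reference, M06-2X/def2-TZVP//B3LYP-D3(BJ)/def2-SVP gives a barrier, counted from the separated molecules, that is 9.2 kcal/mol higher, in electronic energy in the gas phase.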